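The forecaster reasoned that the thiazole ring would decide this reaction: `c1(c(c(c(c(N)n1)C#N)-c1ccc(OC)cc1)C#N)SCc1[c:1](sc(n1)-c1ccc(Cl)cc1)[Cl:5].C[S-:2]>>C(c1c(-c2ccc(OC)cc2)c(c(SCc2[c:1](sc(n2)-c2ccc(cc2)Cl)[S:2]C)nc1N)C#N)#N.[Cl-:5]`. C1 of that ring carries Cl5, and the methanethiolate brings S2. C1-S2 forms and C1-Cl5 breaks. The change drawn is an attack by an anion on a halogen-bearing aromatic carbon.

How much help should the ring give? The forecaster judged its activation to be only moderate. It reasoned that the ring lacked a nitro or cyano group of its own. The para-chlorophenyl group should help a little. The remote dicyanopyridine was thought to act mainly through induction and electrostatics.

What should the partners cost each other? In the gas phase the bare thiolate should be a good but soft nucleophile. The forecaster assumed that the two partners would begin well bound, with the anion against the amino hydrogens or the pyridine. It reasoned that some of that binding would have to be given up to reach C1, and that this would raise the barrier. Chloride should be a much weaker base than the thiolate, so the step should release energy and the barrier should stay short of extreme. The forecaster guessed one value for the barrier from these arguments.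

What should the two changing bonds look like at the transition state? The forecaster pictured a pyramidal C1 with both sulfur and chlorine partly bonded. It expected C1-Cl5 to be clearly stretched. It expected C1-S2 to be somewhat longer than in the product.

Now the energies. The neural network potential OrbMol v2 supplied both energies and geometries. Counting starts at the two partners' complex, with gas-phase free energy (low modes treated after Grimme, 298 K, 1 atm). Comparing the two sides of the step gives a reaction energy that comes to -45.2 kcal/mol between the two end minima, where the products remain together as one complex.

How high is the saddle point? The calculation arrives at a barrier that comes to 5.2 kcal/mol. The blind guess of 24.0 kcal/mol for the barrier ended up 18.8 kcal/mol too high. Just one starting arrangement and conformer of the partners was followed.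

How is charge shared between the partners? The charges and the Wiberg bond orders come from GFN2-xTB. The methanethiolate has given up electron density at the transition state, and the substrate has taken up electron density at the transition state.

What of C1-S2? The product has C1-S2 of length 1.75 Å at the product end. The optimised saddle point shows a bond order of 0.36 for C1-S2 in the transition state and a C1-S2 distance of 2.44 Å in the transition state. The forecast of 2.22 Å for C1-S2 came out 0.22 Å too short.

And C1-Cl5? The reactant shows C1-Cl5 of length 1.71 Å at the start of the path. The saddle point holds a bond order of 0.93 for C1-Cl5 at the transition state and a C1-Cl5 distance of 1.77 Å at the saddle point. The guess of 2.12 Å for C1-Cl5 came out 0.35 Å too long. The potential stands in for ωB97M-V with def2-TZVPD. A shift fitted to DFT on related steps lowered the energy of the saddle point by three tenths of a kcal/mol.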